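`COC(=O)C[S:3][O:1][CH2:8][C:6]#[C:7]C(C)(C)C`

The bond C7-S3 has to be made and the bond C8-O1 has to be broken in `COC(=O)C[S:3][O:1][CH2:8][C:6]#[C:7]C(C)(C)C>>COC(=O)C[S@@:3](=[O:1])[C:7](C(C)(C)C)=[C:6]=[CH2:8]`. The step drawn here, read from left to right, is a [2,3]-sigmatropic rearrangement of a propargylic sulfenate to an allenyl sulfoxide. The reactant is an open chain. S3 carries single bonds to O1 and to a methylene group that leads on to a methyl ester. O1 is bonded to the methylene carbon C8, C8 to the alkyne carbon C6, and C6 by a triple bond to C7, which bears a tert-butyl group. The product is a sulfoxide in which S3 carries O1, the ester-bearing methylene group and C7. C7 also bears the tert-butyl group and is joined to C6 by a double bond. C6 is the middle carbon of the allene, and C8 is its methylene end. O1-S3 rises to a double bond, and O1 has no other partner. C6-C8 rises to a double bond. S3 is a stereocentre in the product and is drawn with one configuration. At the transition state, S3, O1, C8, C6 and C7 form a ring of five atoms. The comparison is of electronic energies in the gas phase; a reaction energy is the difference between the reactant and the product, each at its lowest located minimum; only the level of the energy changes: the geometries are those of B3LYP-D3(BJ)/def2-SVP. The reaction energy of this step is 8.1 kcal/mol at B3LYP-D3(BJ)/def2-SVP, -4.4 kcal/mol at B3LYP-D3(BJ)/def2-TZVP; the shift is -12.5 kcal/mol; the reaction energy's sign turns between the two levels. Within the class, over 89 counted steps, the shift has a median of -11.8 kcal/mol, eight of ten from -12.8 kcal/mol to -11.3 kcal/mol; among those counted, this step lies inside that span. With a further step of this class in hand, the estimate of the reaction energy at B3LYP-D3(BJ)/def2-TZVP is the value at B3LYP-D3(BJ)/def2-SVP less 11.8 kcal/mol, with a margin of 1.0 kcal/mol (how far the span above reaches from its median); what the margin covers is the shift's spread among the counted steps, not the error of either level. Worked on this step, 8.1 kcal/mol less 11.8 kcal/mol makes -3.7 kcal/mol; at B3LYP-D3(BJ)/def2-TZVP the calculation gives -4.4 kcal/mol; the difference, 0.7 kcal/mol, is inside the margin.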